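Student: What does this step's barrier come to in two kinds of calculation, and what do I allow for on a next step of its class?

Tutor: Begin with the groups on the reacting atoms in `C[N:8](C)[C:7]#N.N/[N:5]=[CH:2]/N>>C[N:8](C)[N:5](N)[CH:2](N)[C:7]#N`, as drawn. Sorted by what happens to the bonds, this step stands with steps that start from two molecules, from a public data set, recomputed alike, in which likewise a carbon-carbon bond forms, a nitrogen-nitrogen bond forms, a carbon-nitrogen bond breaks and a carbon-nitrogen double bond becomes a single bond. Of a structure only the changing bonds, and which of them have an atom in common, decide on membership; 10 non-hydrogen atoms is the largest member's size.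

The molecule on the left is dimethylcyanamide: N8 carries two methyl groups and is joined to C7, the carbon of the cyano group. Its partner holds a carbon-nitrogen double bond between C2 and N5. C2 carries a hydrogen and an amino group, and N5 carries an amino group. Four atoms react, C7 and N8 from one molecule, C2 and N5 from the other. C7-C2 forms and N8-N5 forms. N8-C7 breaks, and C2-N5 drops to a single bond. At the saddle point these reacting atoms form a ring of four atoms. In the product, `C[N:8](C)[N:5](N)[CH:2](N)[C:7]#N`, C2 now bears the cyano group through C7, alongside its hydrogen and amino group, and N5 now bears the dimethylamino group through N8, alongside its amino group.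

Geometries from B3LYP-D3(BJ)/def2-SVP; on them electronic energies in the gas phase, barriers from the separated molecules. This step's barrier reads 56.6 kcal/mol at B3LYP-D3(BJ)/def2-SVP and 63.6 kcal/mol at ωB97M-V/def2-TZVP, a move by +7.0 kcal/mol. Over 44 steps of the class, computed alike, that change has a median of +6.7 kcal/mol; its middle eight tenths run from +4.8 kcal/mol to +9.7 kcal/mol: this step lies inside that span. The rule to carry over to a next step of this class computed alike: barrier at B3LYP-D3(BJ)/def2-SVP plus the class's median gives the barrier at ωB97M-V/def2-TZVP, within 3.0 kcal/mol for eight of ten or more of the steps counted. Taken as it is, this step's barrier at B3LYP-D3(BJ)/def2-SVP misses the one at ωB97M-V/def2-TZVP by 7.0 kcal/mol; adding the median gives 63.3 kcal/mol and leaves 0.3 kcal/mol: within the allowance. The 44 steps counted include this step.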